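I start with what is drawn: `COC/[C:2]([CH:8]=[CH2:7])=[CH:4]/[C:9](C)=[C:6]=O>>COC[C:2]1=[CH:8][CH2:7][C:6](=O)[C:9](C)=[CH:4]1`. C6 is the ketene carbon: it carries the oxygen and is doubly bonded to C9. C9 carries a methyl group and is joined to C4. C4 is doubly bonded to C2. C2 carries the methoxymethyl group and also the vinyl group, whose inner carbon is C8 and whose terminal methylene carbon is C7.

So C6 and C7 are the two ends of the carbon chain. C6-C7 forms. The drawn product has a ring of six atoms. Going round it, I read C2, C8, C7, C6, C9 and C4 in that order. C6-C9 drops to a single bond, C4-C2 drops to a single bond, and C8-C7 drops to a single bond. C9-C4 rises to a double bond, and C2-C8 rises to a double bond.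

I count to check. The reactant as drawn holds three carbon-carbon double bonds and one carbon-oxygen double bond. The product as drawn holds two carbon-carbon double bonds and one carbon-oxygen double bond. C6 ends as a ketone carbon, joined to C7 and C9. C7 ends as a ring methylene group between C6 and C8. The methyl group stays on C9, and the methoxymethyl group stays on C2. C4 keeps its one hydrogen, and C8 keeps its one hydrogen.

The step drawn here, read from left to right, is a six-electron ring closure of a dienylketene to a cyclohexa-2,4-dienone. Along the path the bonds change in one stage.

Now the conventions. The level is B3LYP-D3(BJ)/def2-SVP in the gas phase and the energies are given in electronic energy, unless something else is named; a barrier is counted from the minimum at the reactant end of the path. By bond order is meant the Wiberg bond order in the IAO basis.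

I follow the path from the reactant end. The bond to watch is C6-C7, the one that closes. 26% into the stretch of the path in which the bonds change, the electronic energy at B3LYP-D3(BJ)/def2-SVP in the gas phase stands at 5.7 kcal/mol above the minimum at the reactant end of the path; C6-C7 is 2.37 Å long (bond order 0.15).

Where does the transition state lie? The transition state comes at 39% of the stretch of the path in which the bonds change.

How high is it? The calculation gives a 6.7 kcal/mol barrier in electronic energy above the minimum at the reactant end of the path at B3LYP-D3(BJ)/def2-SVP in the gas phase, and beside it stands a 10.2 kcal/mol barrier in electronic energy above the minimum at the reactant end of the path at ωB97M-V/def2-TZVP//B3LYP-D3(BJ)/def2-SVP in the gas phase.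

How far has the bond change come at that transition state? Judged by how far the bond change has come at the transition state, 26% (under 40% early, over 60% late), the transition state is early; the per cent of the stretch says where it lies on the way, which is another measure.

Where does C6-C7 reach the midpoint of its change? C6-C7 reaches half of its change at 56% of the stretch of the path in which the bonds change.

I keep my eye on C6-C7 and go on along the path. 98% into the stretch of the path in which the bonds change, the electronic energy at B3LYP-D3(BJ)/def2-SVP in the gas phase stands at 22.6 kcal/mol below the minimum at the reactant end of the path; C6-C7 is 1.62 Å long (bond order 0.92). At 98% of that stretch the path is not yet at its end: the energy there lies 11.0 kcal/mol above the minimum at the product end of the path. The step as drawn carries a reaction energy of -33.6 kcal/mol in electronic energy between the minima at the two ends of the path at B3LYP-D3(BJ)/def2-SVP in the gas phase.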